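Someone who has only the structures can see which atoms are joined, where the formal charges stand and which bonds have to change; the forecaster had these and no number of the calculation, neither an energy nor a length nor a charge. The reaction as drawn is `[CH:3]#[N+:6][NH-:5].CCO[C:1]1=[CH:8]CCCC1>>CCO[C@@:1]12CCCC[C@@H:8]1[CH:3]=[N:6][NH:5]2`. The step drawn here, read from left to right, is a 1,3-dipolar cycloaddition of a nitrile imine to an alkene. Partner A is `[CH:3]#[N+:6][NH-:5]`, which bears C3, N5 and N6, and partner B is `CCO[C:1]1=[CH:8]CCCC1`, which bears C1 and C8.

In partner A, C3 carries one hydrogen and is triply bonded to N6, which bears a formal positive charge, while N5 carries one hydrogen and a formal negative charge. In partner B, C1 bears the ethoxy group and is double bonded to C8, which carries one hydrogen, and both carbons belong to a six-membered ring. In the product, two bonds have formed, C3-C8 and N5-C1. C8-C1 drops to a single bond, C3 is double bonded to N6, and a new five-membered ring made of C1, C8, C3, N6 and N5 shares the C1-C8 edge with the six-membered ring.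

The forecaster reasoned that the ethoxy oxygen pushed electron density onto C8 and left C1 as the electrophilic end of the alkene. It reasoned that C3 was the electron-poor terminus of partner A and N5 the electron-rich one. The forecaster concluded that C3-C8 should be the shorter of the two forming bonds at the transition state and N5-C1 the longer. Partner A was thought to be a reactive dipole and partner B an electron-rich alkene, so the forecaster expected a strong frontier interaction between them. The forecaster also expected some cost at C1, which would end up as a fully substituted carbon. It expected a further cost from the ring of partner B, which should pucker as the new bonds formed. A figure for the barrier above the complex was expected to come from the balance of these factors. The forecaster reasoned that a strongly exothermic step between well-matched partners should pass through an early transition state. It expected both forming bonds to be long there, with the new ring still largely unformed.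

The calculation starts from the geometry of the saddle point, which has a single imaginary frequency of 369i cm-1. The path has a single stage. At the saddle point the reacting atoms form a ring of five atoms. Between the two carbons, the optimised structure has a C3-C8 distance of 2.13 Å at the transition state. The forecast of 2.15 Å for C3-C8 was 0.02 Å too long, which counts as a hit. Across the nitrogen-carbon gap, the same structure has an N5-C1 distance of 2.66 Å. The forecast of 2.50 Å for N5-C1 was 0.16 Å too short. The product end of the path brings a C3-C8 distance of 1.51 Å at the product end of the path and an N5-C1 distance of 1.47 Å.

The next question concerns the electrons in these bonds. Charges are IAO charges and bond orders are Wiberg bond orders in the IAO basis, at B3LYP-D3(BJ)/def2-SVP. The saddle point carries a C3-C8 bond order of 0.35 at the transition state and an N5-C1 bond order of 0.13. Of the bonds already present, the same structure has a C3-N6 bond order of 1.97, a C8-C1 bond order of 1.48 and an N6-N5 bond order of 1.48. C3-C8 has covered 35% of the way to its product bond order, and N5-C1 has covered 14% of the way to its product bond order. The two forming bonds have made 24% of their change in bond order on average. The blind forecast that the transition state would be early holds: the saddle point is early.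

The motion across the saddle point tells the same two bonds apart: of the stretching of the two forming bonds in the imaginary mode, C3-C8 makes up 78%. Charge also moves between the molecules: partner A has taken up 0.17 e of charge at the transition state, and partner B has given up 0.17 e of charge at the transition state.

The remaining question is what it costs to reach this structure. What follows is free energy (harmonic, 1 atm) at ωB97M-V/def2-TZVP on geometries from B3LYP-D3(BJ)/def2-SVP in the gas phase, with each barrier counted from the complex of the two partners, wherever nothing else is named. Reshaping the two molecules is the price paid for the new contacts, and the electronic distortion energy of partner B at B3LYP-D3(BJ)/def2-SVP in the gas phase, 8.2 kcal/mol, is smaller than that of partner A, 16.8 kcal/mol. The 16.8 kcal/mol of electronic energy to distort partner A, the 8.2 kcal/mol of electronic energy to distort partner B and the electronic interaction energy of -17.0 kcal/mol between them add up to the barrier of 8.0 kcal/mol in electronic energy above the separated molecules at B3LYP-D3(BJ)/def2-SVP in the gas phase. For the step as a whole, the calculation arrives at a reaction energy that comes to -53.2 kcal/mol in free energy (harmonic, 1 atm) between the minima at the two ends of the path at ωB97M-V/def2-TZVP//B3LYP-D3(BJ)/def2-SVP in the gas phase. From the complex of the two partners, the climb to the saddle point comes out as a 19.4 kcal/mol barrier in free energy (harmonic, 1 atm) above the complex of the two partners at ωB97M-V/def2-TZVP//B3LYP-D3(BJ)/def2-SVP in the gas phase. The blind forecast of 13.0 kcal/mol for the barrier in free energy (harmonic, 1 atm) above the complex of the two partners at ωB97M-V/def2-TZVP//B3LYP-D3(BJ)/def2-SVP in the gas phase was 6.4 kcal/mol too low.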